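`Clc1ccccc1/[CH:4]=[CH:1]\[CH2:5][N:7]=[N+:8]=[N-:6]>>Clc1ccccc1[C@@H:4]([N:6]=[N+:8]=[N-:7])[CH:1]=[CH2:5]`

`CC(C)(C)/[CH:4]=[CH:1]\[CH2:5][N:7]=[N+:8]=[N-:6]>>CC(C)(C)[C@H:4]([CH:1]=[CH2:5])[N:6]=[N+:8]=[N-:7]`

As drawn, from left to right, either reaction is a [3,3]-sigmatropic shift of an allylic azide (Winstein rearrangement).

The two structures differ at one place, the group on C4: the 2-chlorophenyl member carries a 2-chlorophenyl ring there, the tert-butyl member a tert-butyl group. The chlorine of the ring stands on the ring carbon next to the one bonded to C4. Each reactant is an allylic azide: C4 is doubly bonded to C1, C1 is singly bonded to the methylene carbon C5, and C5 carries the azide through N7, with the nitrogen chain running N7, N8, N6 and N6 at its free end. In both reactions the new bond N6-C4 forms and N7-C5 breaks, so the azide changes carbon and changes the nitrogen by which it is attached. In the same step C1-C4 drops to a single bond and C5-C1 rises to a double bond. The varied group thus sits directly on C4, an atom that gains a bond. Each product is again an allylic azide, drawn as one enantiomer: C4 carries the azide through N6, a hydrogen, the varied group and a vinyl group made up of C1 and C5, and N7 is now the free end of the nitrogen chain.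

All barriers here are electronic energies from one level, B3LYP-D3(BJ)/def2-SVP; at 1.0 kcal/mol or less a gap counts as too close to call; either member's barrier starts from the reactant at its lowest located minimum; one set of geometries, from the gas phase, serves both media. The 2-chlorophenyl member comes to a barrier of 27.5 kcal/mol in the gas phase, the tert-butyl member to one of 24.3 kcal/mol; the gap is 3.2 kcal/mol, and the lower barrier is the tert-butyl member's. For the 2-chlorophenyl member the barrier in a conductor-like polarizable continuum model of acetonitrile is 25.9 kcal/mol, for the tert-butyl member it is 22.8 kcal/mol; between the two lies a gap of 3.1 kcal/mol, the tert-butyl member being the lower. Between the gas phase and the conductor-like model of acetonitrile the two barriers move by -1.6 kcal/mol (the 2-chlorophenyl member) and -1.5 kcal/mol (the tert-butyl member); the gap between the two, counted as the tert-butyl member's barrier less the 2-chlorophenyl member's, changes from -3.2 kcal/mol to -3.1 kcal/mol, by 0.1 kcal/mol. Over 106 counted pairs, made of 82 reactions of this class, a gap moves by 1.3 kcal/mol in the median where a barrier moves by 1.6 kcal/mol (sizes alone), and by 1.9 kcal/mol or less in eight pairs of ten; counted over the 92 pairs whose gap is called in the gas phase: the same order in the conductor-like model of acetonitrile in 88, the other order in none, too close to call in 4; the count takes in this pair too. Should a further pair of this class come up, the estimate of the gap in the conductor-like model of acetonitrile is the gap in the gas phase, to within 1.9 kcal/mol in eight cases of ten; against a gap's 1.3 kcal/mol, a barrier's own median move is 1.6 kcal/mol: more, but not twice as much; the 1.9 kcal/mol comes from the spread of the gaps' moves and says nothing of the error of the continuum model. With 0.1 kcal/mol, the move of this pair's gap lies within the allowance of 1.9 kcal/mol; the order of the two holds, with the tert-butyl member the lower in the gas phase as in the conductor-like model of acetonitrile.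

How often such an estimate holds was counted on some computed cases of the class; for further cases it may hold less often.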